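`COc1ccc([C:4](=O)[O:5]/[C:2](C)=[N:8]/C)cc1>>COc1ccc([C:4](=O)[N:8](C)[C:2](C)=[O:5])cc1`

`C/[N:8]=[C:2](\C)[O:5][C:4](=O)c1ccccc1Cl>>C[N:8]([C:2](C)=[O:5])[C:4](=O)c1ccccc1Cl`

The two reactions shown share their class: either one, taken from left to right as drawn, is a Mumm rearrangement.

The 4-methoxyphenyl member and the 2-chlorophenyl member share the same four reacting atoms, C2, O5, C4 and N8. On the left-hand side, each reaction has a single molecule: C4, a carbonyl carbon, is bonded to O5; O5 is bonded to C2, which carries a methyl group; and C2 is double-bonded to N8, which carries a second methyl group. The right-hand side of each reaction is again a single molecule, an isomer of the one on the left: N8 is bonded to both C4 and C2, and C2 is a carbonyl carbon with O5 as its oxygen. The N8-C4 bond is new on the right-hand side, and the O5-C4 bond is gone. C2-O5 rises to a double bond, and C2-N8 drops to a single bond. The one group that differs is the aryl group on C4: 4-methoxyphenyl in the 4-methoxyphenyl member and 2-chlorophenyl in the 2-chlorophenyl member. On both sides of each reaction, this group sits directly on C4, an atom whose bonds change. The ring substituents stand away from the reacting atoms: the methoxy group is para to the ring carbon bonded to C4, and the chlorine atom is ortho to it.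

Reaction energies are ranked with their signs, the more negative being the lower, and not ranked at 1.0 kcal/mol or less apart; the reaction energies compared are electronic ones, for the gas phase; one definition serves both members: right-hand side less left-hand side, taken between the reactant and the product, each at its lowest located minimum; the same structures, those optimised at B3LYP-D3(BJ)/def2-SVP, are used at both levels. For the reaction energy at M06-2X/def2-TZVP the calculation returns -14.1 kcal/mol for the 4-methoxyphenyl member and -18.0 kcal/mol for the 2-chlorophenyl member, so that the 2-chlorophenyl member lies 3.9 kcal/mol lower. The 4-methoxyphenyl member's reaction energy at ωB97M-V/def2-TZVP amounts to -14.4 kcal/mol, the 2-chlorophenyl member's to -18.5 kcal/mol: a difference of 4.1 kcal/mol, and the 2-chlorophenyl member lies lower. Subtracting the 4-methoxyphenyl member's reaction energy from the 2-chlorophenyl member's gives the energy of a formal exchange: the 2-chlorophenyl member's reaction forwards, the 4-methoxyphenyl member's backwards. From M06-2X/def2-TZVP to ωB97M-V/def2-TZVP, -0.3 kcal/mol is the shift of the 4-methoxyphenyl member's reaction energy and -0.5 kcal/mol that of the 2-chlorophenyl member's; the difference was -3.9 kcal/mol and becomes -4.1 kcal/mol: a change of 0.2 kcal/mol. Within the class (136 counted pairs from 109 reactions), 0.2 kcal/mol is the median size of a difference's change, 0.3 kcal/mol that of a reaction energy's shift; in eight pairs out of ten the change is 1.0 kcal/mol or less; a lower member can be named at M06-2X/def2-TZVP in 103 pairs: at ωB97M-V/def2-TZVP the same member is lower in 102, the other in none, and the call is too close in 1; that count includes this pair. In the case of one more pair from this class, the difference at M06-2X/def2-TZVP is kept as the estimate at ωB97M-V/def2-TZVP, with 1.0 kcal/mol either way covering eight cases out of ten; in 102 of the 103 ranked pairs the lower member stays the same; the 0.2 kcal/mol of a difference compares with 0.3 kcal/mol for a reaction energy on its own: larger, though not double; the accuracy of either level is not what these counts test. Held against that rule, this pair's difference changes by 0.2 kcal/mol, within the rule's 1.0 kcal/mol; at M06-2X/def2-TZVP as at ωB97M-V/def2-TZVP, the lower reaction energy belongs to the 2-chlorophenyl member.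

How often such an estimate holds was counted on some computed cases of the class; for further cases it may hold less often.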